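The forecaster pictured the step from the structures and the changing bonds alone; it reasoned with no computed number in view. The step as drawn is `C1C[C:3](=[CH2:4])[C:9]1=[CH2:7].COC(=O)[C:8]#[C:2]C>>COC(=O)[C:8]1=[C:2](C)[CH2:7][C:9]2=[C:3](CC2)[CH2:4]1`. Partner A is `[CH2:7]=[C:9]1CC[C:3]1=[CH2:4]`, which bears C3, C4, C7 and C9, and partner B is `C[C:2]#[C:8]C(=O)OC`, which bears C2 and C8. Partner A carries its two methylene ends, C4 and C7, on the adjacent ring carbons C3 and C9 of a four-membered ring. Partner B has the ester group on C8 and a methyl group on C2. Two bonds form, C7-C2 and C4-C8, and a six-membered ring closes.

As drawn, from left to right, this step is a Diels-Alder reaction with an alkyne as the dienophile.

Turning an acyl group about its bond to the alkyne carbon can give more than one saddle point, and only one of them is given here, so its barrier is not shown to be the lowest; in a check of twelve reactions of ester and ketone alkynes (b3lyp-d3bj with def2-svp, three starts each, one group turned) two or three were found, the next about as high as the lowest on ten.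

How should the two forming bonds compare at the saddle point? The ester group on C8 should polarise the triple bond and leave C2 as the more electrophilic end. The diene ends should therefore engage C2 more strongly. The forecaster judged that the methyl group on C2 would work against this and would not reverse it. The forecaster concluded that C7-C2 would be the shorter partial bond and C4-C8 clearly longer.

What should the climb cost? The forecaster thought the alkyne ester a moderately good dienophile. Its methyl group should deactivate it slightly. The double bond that the four-membered ring must take on should add somewhat to the cost. The locked diene should keep the price of reaching the reactive arrangement small. The forecaster weighed these points and concluded with one figure for the electronic barrier.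

Where on the path should the saddle point lie? The forecaster reasoned from those partial bonds and an exothermic step to a transition state in the middle of the path.

What does the optimised saddle point look like? It has a single imaginary frequency of 422i cm-1. Along the path the bonds change in one stage. In the imaginary mode, C7-C2 makes up 64% of the stretching of the two forming bonds in the imaginary mode.

How long are the forming bonds there? The calculation has C7-C2 measuring 2.19 Å at the transition state. The forecast of 2.18 Å for C7-C2 proved 0.01 Å too short, which counts as a hit. The other forming bond shows C4-C8 measuring 2.38 Å. The forecast of 2.38 Å for C4-C8 proved exactly right, which counts as a hit. In the finished ring the same two bonds appear as C7-C2 measuring 1.52 Å at the product end of the path and C4-C8 measuring 1.53 Å.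

How far have the bonds come at the saddle point? For this question, bond orders are Wiberg bond orders in the IAO basis and charges are IAO charges, at B3LYP-D3(BJ)/def2-SVP. The forming bonds carry a C7-C2 bond order of 0.34 at the transition state and a C4-C8 bond order of 0.25. The bonds already present in the partners carry a C2-C8 bond order of 2.39 and a C9-C3 bond order of 1.27. Measured along the path, C7-C2 has made 34% of its change in bond order, and C4-C8 has made 25% of its change in bond order. The two forming bonds have made 29% of their change in bond order on average. The blind forecast that the transition state would be central does not hold: this is an early transition state.

What remains is the energy. For all that comes now, the setting, unless another is named: electronic energy, ωB97M-V/def2-TZVP//B3LYP-D3(BJ)/def2-SVP, the gas phase, with a barrier measured from the separated molecules. Between the two ends of the path lies a reaction energy that comes to -61.8 kcal/mol between the separate, relaxed molecules of the two sides, in electronic energy at ωB97M-V/def2-TZVP//B3LYP-D3(BJ)/def2-SVP in the gas phase. Split into its parts at the saddle point, the 14.5 kcal/mol of electronic energy to distort partner A, the 15.9 kcal/mol of electronic energy to distort partner B and the electronic interaction energy of -15.2 kcal/mol between them add up to the barrier of 15.2 kcal/mol in electronic energy above the separated molecules at B3LYP-D3(BJ)/def2-SVP in the gas phase. The step then carries a barrier of 21.2 kcal/mol above the separated molecules, in electronic energy at ωB97M-V/def2-TZVP//B3LYP-D3(BJ)/def2-SVP in the gas phase. The blind forecast of 22.0 kcal/mol for the barrier in electronic energy above the separated molecules at ωB97M-V/def2-TZVP//B3LYP-D3(BJ)/def2-SVP in the gas phase proved 0.8 kcal/mol too high, which counts as a hit.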